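The bonds to make and break carry their atom labels in `C[c:2]1[n:5][n:11][cH:4][n:3][n:6]1.CS[C:10]#[C:9]C>>CS[C:10]1=[C:9](C)[C@:2]2(C)[N:5]=[N:11][C@H:4]1[N:3]=[N:6]2`. As drawn, from left to right, this step is a Diels-Alder reaction of an azine with an alkyne. The azine is a tetrazine, a six-membered ring of two carbons and four nitrogens. C2 and C4 stand opposite each other across this ring: C2 is flanked by N5 and N6, and C4 by N3 and N11. C2 carries a methyl group and C4 a hydrogen. In the alkyne, a triple bond joins C9 and C10; C9 carries a methyl group, and C10 carries a methylsulfanyl group through its sulfur. C2-C9 forms, joining the methyl-bearing ring carbon to the methyl-bearing alkyne carbon. C4-C10 forms, joining the ring carbon with the hydrogen to the alkyne carbon with the sulfur. C9-C10 drops to a double bond. In the ring, C2-N5, C2-N6, N3-C4 and N11-C4 each drop to a single bond, while N5-N11 and N3-N6 each rise to a double bond. The product is bicyclic: C2 and C4 are its bridgeheads, linked by three bridges of two atoms each. Harmonic frequencies, geometries and energies all come from B3LYP-D3(BJ)/def2-SVP; ideal gases, 1 atm each, 298.15 K; both barriers are heights above the separated molecules; throughout this class two molecules meet at the saddle point. A free energy of activation holds more than the electronic barrier: the changes in zero-point energy and thermal enthalpy, and the entropy change times minus the temperature. For this step the calculation gives 15.0 kcal/mol in electronic energy and 31.8 kcal/mol in free energy: its correction is +16.8 kcal/mol. At the saddle point the two partners travel and tumble as one body; the free motion that is lost shows in the entropy term, +16.3 kcal/mol by itself. With 182 of the class's steps counted the median correction is +14.5 kcal/mol; four in five range from +12.5 kcal/mol to +16.4 kcal/mol; the step told here lies over that range. The class's lesson for a further step: electronic barrier plus 14.5 kcal/mol for the barrier in free energy; a margin of 2.0 kcal/mol covered at least four in five counted steps. Applied here the rule yields 29.5 kcal/mol, the calculation 31.8 kcal/mol; that leaves 2.3 kcal/mol, which is outside the margin.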